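What has to happen to the atoms in `Cc1ccc([C:9](=O)[O:7]/[CH:2]=[CH:5]\[CH:8]=[N:4]\C)cc1>>Cc1ccc([C:9](=O)[N:4](C)/[CH:8]=[CH:5]\[CH:2]=[O:7])cc1`, and how much room do I leave on the barrier of a step like it?

N4-C9 has to be made and O7-C9 has to be broken. As drawn, from left to right, this step is a 1,5-shift of an acyl group from oxygen to nitrogen. Let us go through the reactant slowly, atom by atom. It is an ester. Its acyl carbon, C9, bears the carbonyl oxygen, a benzene ring with a methyl group para to C9, and O7. The other bond of O7 goes to C2. From C2 a chain runs through C5 and C8 to N4, and each of these three carbons bears one hydrogen. C5-C2 is a double bond, with O7 and C8 cis across it as drawn. C8-C5 is a single bond. N4-C8 is the double bond of an imine, and N4 carries a methyl group, trans to C5 across that bond as drawn. So the acyl carbon starts out on one end of a chain of five atoms, O7, C2, C5, C8 and N4, and has to end up on the other.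

The chain changes as well. C2-O7 rises to a double bond, and C5-C2 drops to a single bond. C8-C5 rises to a double bond, and N4-C8 drops to a single bond.

The product has an aldehyde at one end of the chain, where C2 bears O7 and one hydrogen. At the other end stands an amide: N4 now bears C9, its methyl group and C8. N4 and C2 are cis across the new double bond.

Barriers from the reactant at its lowest located minimum, in electronic energy, in the gas phase, on geometries optimised at B3LYP-D3(BJ)/def2-SVP. +1.7 kcal/mol: by so much this step's barrier moves from B3LYP-D3(BJ)/def2-SVP, 13.6 kcal/mol, to ωB97M-V/def2-TZVP, 15.3 kcal/mol. The 64 steps of its class computed alike show +2.3 kcal/mol in the median for that change, eight of ten between +1.1 kcal/mol and +3.1 kcal/mol: this step lies inside that span. Add the class's median to a barrier at B3LYP-D3(BJ)/def2-SVP: in eight of ten or more of these steps the sum lay within 1.2 kcal/mol of the barrier at ωB97M-V/def2-TZVP; on a next step of the class allow for as much. Held against this step: the sum, 15.9 kcal/mol, lies 0.6 kcal/mol from the barrier at ωB97M-V/def2-TZVP, 15.3 kcal/mol: inside the allowance.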